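In `[CH2:9]=[CH:7][C:1](=[CH2:4])OC(C)=O` the acetoxy group sits on C1, an inner carbon of the four-carbon chain C4, C1, C7, C9, and both ends, C4 and C9, are unsubstituted methylene carbons. In `[CH2:6]=[CH:8]C(N)=O` the primary amide group sits on C8, and C6 is the free methylene end. The product `CC(=O)O[C:1]1=[CH:7][CH2:9][CH2:6][C@@H:8](C(N)=O)[CH2:4]1` has the bonds C9-C6 and C4-C8 as new bonds, so a six-membered carbocycle closes. C1-C4, C7-C9 and C6-C8 drop to single bonds, and C7-C1 rises to a double bond, which leaves the ester oxygen on an alkene carbon. The transition state is endo, with a ring of six reacting atoms.

The forecaster reasoned that both partners carry groups that should ease the addition. It thought that joining C4 to the amide-bearing C8 would be the weaker polar match, and that this should cost something in the barrier. The forecaster assumed that the functional's treatment of dispersion would favour a compact saddle point against two separate molecules. For the reaction energy, it reasoned that trading two pi bonds for two sigma bonds should release much energy, and that the substituents would alter this only slightly.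

A convention is needed at this point: energies are given in electronic energy at ωB97M-V/def2-TZVP//B3LYP-D3(BJ)/def2-SVP in the gas phase, unless something else is named, and a barrier is counted from the separated molecules. For the saddle point the calculation finds a 15.6 kcal/mol barrier in electronic energy above the separated molecules at ωB97M-V/def2-TZVP//B3LYP-D3(BJ)/def2-SVP in the gas phase. The blind forecast of 18.5 kcal/mol for the barrier in electronic energy above the separated molecules at ωB97M-V/def2-TZVP//B3LYP-D3(BJ)/def2-SVP in the gas phase lies 2.9 kcal/mol over the calculated value. Across the whole step there is a reaction energy in electronic energy between the separate, relaxed molecules of the two sides at ωB97M-V/def2-TZVP//B3LYP-D3(BJ)/def2-SVP in the gas phase that comes to -53.7 kcal/mol. On that quantity, the blind forecast of -39.0 kcal/mol for the reaction energy in electronic energy between the separate, relaxed molecules of the two sides at ωB97M-V/def2-TZVP//B3LYP-D3(BJ)/def2-SVP in the gas phase lies 14.7 kcal/mol over the calculated value.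

The same saddle point carries other numbers once the kind of energy is changed. As the first correction, going from electronic energy to electronic energy with zero-point energy at B3LYP-D3(BJ)/def2-SVP in the gas phase raises the barrier, counted from the separated molecules, by 2.3 kcal/mol. For the thermal step, going from electronic energy to enthalpy at B3LYP-D3(BJ)/def2-SVP in the gas phase raises the barrier, counted from the separated molecules, by 1.1 kcal/mol. The free energy comes next, and the computed value is a 32.8 kcal/mol barrier in free energy (low modes after Grimme, 1 atm) above the separated molecules at ωB97M-V/def2-TZVP//B3LYP-D3(BJ)/def2-SVP in the gas phase. The standard state of a free energy fixes the reference concentration or pressure at which each species is counted, and for dissolved species the usual choice is a molar concentration. With that reference the result is a 30.9 kcal/mol barrier in free energy (low modes after Grimme, 1 M) above the separated molecules at ωB97M-V/def2-TZVP//B3LYP-D3(BJ)/def2-SVP in the gas phase.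

The remaining choice is the starting point of the count. The two partners form a complex on the way to the saddle point, and from it the climb is a 23.8 kcal/mol barrier in electronic energy above the complex of the two partners at ωB97M-V/def2-TZVP//B3LYP-D3(BJ)/def2-SVP in the gas phase.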